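For the step `C/[CH:7]=[CH:3]/[CH:2]=[CH2:4].Brc1ccc(C[CH:1]=[O:9])cc1>>C[C@@H:7]1[CH:3]=[CH:2][CH2:4][C@@H:1](Cc2ccc(Br)cc2)[O:9]1`, how high is the barrier, how long are the two forming bonds at the transition state, and where on the path does the saddle point lie?

On seeing the structures, the forecaster reasoned that the diene would add across the carbon-oxygen double bond of the aldehyde to close a ring. The step drawn here, read from left to right, is a hetero-Diels-Alder reaction of a diene with a heterodienophile. Partner A is `[CH2:4]=[CH:2]/[CH:3]=[CH:7]/C`, which bears C2, C3, C4 and C7, and partner B is `[O:9]=[CH:1]Cc1ccc(Br)cc1`, which bears C1 and O9.

C7 carries the methyl group of the diene, and C4 is its methylene end. C1 is the carbonyl carbon, joined through a methylene group to a benzene ring with bromine in the para position, and O9 is the carbonyl oxygen. Two bonds form, C4-C1 and C7-O9, and the product ring holds six atoms: O9, C1, C4, C2, C3 and C7. In the drawn product C2-C3 rises to a double bond, and C4-C2, C3-C7 and C1-O9 each drops to a single bond.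

The forecaster reasoned that the carbonyl carbon was the electrophilic end and that C4 was the more nucleophilic terminus. C4-C1 should therefore be the shorter of the two new bonds at the transition state. The forecaster expected C7-O9 to stay considerably longer. It reasoned that oxygen was a poorer partner for bond formation at this stage. The methyl group on C7 was thought to add resistance. Turning to the barrier, the forecaster argued that the aldehyde lacked an electron-withdrawing activating group. It reasoned that bringing two molecules together should add to the free energy. The diene would also have to adopt the s-cis conformation at a further cost. The forecaster concluded that the transition state would be early, with the reaction exergonic and the carbon-oxygen bond still long.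

Now to the calculation. The path runs in one stage. At the exo transition state the reacting atoms form a ring of six atoms.

Start with the carbon-carbon bond. Along the path the calculation has C4-C1 measuring 1.53 Å at the product end of the path and C4-C1 measuring 2.02 Å at the transition state. The forecast of 2.00 Å for C4-C1 proved 0.02 Å too short, which counts as a hit.

On the oxygen side the path shows C7-O9 measuring 1.42 Å at the product end of the path and C7-O9 measuring 2.08 Å at the transition state. The forecast of 2.50 Å for C7-O9 proved 0.42 Å too long.

Next comes the energy of the step and the height of its saddle point. Unless something else is named, barriers are counted from the separated molecules and given in free energy (low modes after Grimme, 1 atm), in the gas phase, at ωB97M-V/def2-TZVP//B3LYP-D3(BJ)/def2-SVP. Over the whole step the calculation has a reaction energy that comes to -9.0 kcal/mol in free energy (low modes after Grimme, 1 atm) between the separate, relaxed molecules of the two sides at ωB97M-V/def2-TZVP//B3LYP-D3(BJ)/def2-SVP in the gas phase. On the geometries optimised at B3LYP-D3(BJ)/def2-SVP, the saddle point's and those of the minima on both sides, the barrier in free energy (low modes after Grimme, 1 atm) above the separated molecules in the gas phase comes to 32.1 kcal/mol at B3LYP-D3(BJ)/def2-SVP, 41.5 kcal/mol at B3LYP/6-31G(d), 30.2 kcal/mol at PBE0-D3(BJ)/def2-SVP, 33.1 kcal/mol at PBE0-D3(BJ)/def2-TZVP and 37.6 kcal/mol at ωB97M-V/def2-TZVP. The blind forecast of 32.0 kcal/mol for the barrier in free energy (low modes after Grimme, 1 atm) above the separated molecules at ωB97M-V/def2-TZVP//B3LYP-D3(BJ)/def2-SVP in the gas phase proved 5.6 kcal/mol too low.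

What of the frontier orbitals of the two molecules? Partner A has the HOMO of partner A at -6.2 eV at B3LYP-D3(BJ)/def2-SVP and the LUMO of partner A at -0.8 eV at B3LYP-D3(BJ)/def2-SVP. Partner B has the HOMO of partner B at -6.6 eV at B3LYP-D3(BJ)/def2-SVP and the LUMO of partner B at -1.0 eV at B3LYP-D3(BJ)/def2-SVP. The gap from the HOMO of partner B to the LUMO of partner A at B3LYP-D3(BJ)/def2-SVP, 5.8 eV, is larger than the gap from the HOMO of partner A to the LUMO of partner B at B3LYP-D3(BJ)/def2-SVP, 5.2 eV.

For the charges and bond orders that come next, the bond orders are of Wiberg's kind, in the IAO basis and the charges are IAO charges, at B3LYP-D3(BJ)/def2-SVP. Partner A has given up 0.24 e of charge at the transition state, and partner B has taken up 0.24 e of charge at the transition state.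

How far have the new bonds come at the saddle point? The bond order of C4-C1 at the transition state, 0.49, is larger than that of C7-O9, 0.31. C4-C1 stands at 49% of its change in bond order at the transition state, and C7-O9 stands at 33% of its change in bond order. On average the two forming bonds stand at 41% of their change in bond order, with a synchronicity of 0.80 at the transition state. The carbon backbone of the diene shows a C2-C3 bond order of 1.43 at the transition state, a C4-C2 bond order of 1.40 and a C3-C7 bond order of 1.44. The carbonyl group has a C1-O9 bond order of 1.44. The blind forecast that the transition state would be early does not hold: the saddle point is central.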